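What can anyone know before any calculation? Only the drawing: `c1ccc([C:6]#[N+:7][S-:5])cc1.COC[C:9]#[CH:1]>>COC[c:9]1[s:5][n:7][c:6](-c2ccccc2)[cH:1]1`. The forecaster reasoned that the sulfur-bearing molecule on the left would be a reactive, weakly bound dipole. It reasoned that the ring on the right would lie strongly downhill of the two starting molecules. The forecaster concluded that the transition state should resemble the separated molecules more than the ring and should stand early on the path.

The step drawn here, read from left to right, is a 1,3-dipolar cycloaddition of a nitrile sulfide to an alkyne. Partner A is `[S-:5][N+:7]#[C:6]c1ccccc1`, which bears S5, C6 and N7, and partner B is `[CH:1]#[C:9]COC`, which bears C1 and C9. Read off the drawing, C6 carries the phenyl group and C9 carries the methoxymethyl group, while C1 is the terminal alkyne carbon with its hydrogen. The ring of the product has five atoms. The new bonds are C6-C1 and S5-C9, and what has to be known about each is its length at the transition state.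

The forecaster reasoned that the exposed terminal carbon C1 would be the more nucleophilic alkyne carbon. The forecaster expected C6-C1 to be appreciably more developed than S5-C9 at the transition state. It reasoned that the sulfur-carbon distance would run longer because sulfur is bigger and its final bond is longer. A lag in S5-C9 should push that distance out further still.

What about the height of the step? The forecaster thought that so reactive a dipole should face a low electronic barrier with this alkyne. It reasoned that bringing two molecules together would add an entropic penalty to the free-energy barrier.

Now the calculation, and first the question of what its energies refer to. The setting, unless another is named: free energy (harmonic, 1 atm), ωB97M-V/def2-TZVP//B3LYP-D3(BJ)/def2-SVP, the gas phase, with a barrier measured from the separated molecules. How many saddle points lie between the two sides? The path has a single stage, and the transition state has a single imaginary frequency of 362i cm-1.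

What does the top of the path cost in electronic energy? The calculation gives a barrier of 5.3 kcal/mol in electronic energy above the separated molecules at B3LYP-D3(BJ)/def2-SVP in the gas phase. And in free energy, the quantity that the whole question turns on? Here the answer is a barrier of 21.5 kcal/mol in free energy (harmonic, 1 atm) above the separated molecules at ωB97M-V/def2-TZVP//B3LYP-D3(BJ)/def2-SVP in the gas phase. The blind forecast of 24.0 kcal/mol for the barrier in free energy (harmonic, 1 atm) above the separated molecules at ωB97M-V/def2-TZVP//B3LYP-D3(BJ)/def2-SVP in the gas phase turned out 2.5 kcal/mol too high. How much is released over the whole step? Between the two sides lies a reaction energy of -70.2 kcal/mol in free energy (harmonic, 1 atm) between the separate, relaxed molecules of the two sides at ωB97M-V/def2-TZVP//B3LYP-D3(BJ)/def2-SVP in the gas phase.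

Next comes the geometry of the saddle point, one bond at a time. The optimised structure has C6-C1 measuring 2.27 Å at the transition state. The forecast of 2.20 Å for C6-C1 turned out 0.07 Å too short, which counts as a hit. What of the sulfur end? Here the same structure has S5-C9 measuring 2.79 Å. The forecast of 2.60 Å for S5-C9 turned out 0.19 Å too short. What scale do these distances need? The product supplies it, with C6-C1 measuring 1.44 Å at the product end of the path and S5-C9 measuring 1.73 Å. As for the motion across the top, of the stretching of the two forming bonds in the imaginary mode, C6-C1 makes up 79%.

Where does the energy go on the way up? Distorting each molecule has a price: the electronic distortion energy of partner B at B3LYP-D3(BJ)/def2-SVP in the gas phase, 6.5 kcal/mol, is smaller than that of partner A, 12.8 kcal/mol. Once distorted, the two partners meet with an electronic interaction energy of -14.1 kcal/mol between the two distorted partners at the transition state at B3LYP-D3(BJ)/def2-SVP in the gas phase.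

Which pair of frontier orbitals lies closer in energy? The gap from the HOMO of partner B to the LUMO of partner A at B3LYP-D3(BJ)/def2-SVP, 5.4 eV, is smaller than the gap from the HOMO of partner A to the LUMO of partner B at B3LYP-D3(BJ)/def2-SVP, 6.3 eV. And does charge move between the partners? By bond order is meant the Wiberg bond order in the IAO basis, by charge the IAO charge, at B3LYP-D3(BJ)/def2-SVP. In those terms, partner A has given up 0.04 e of charge at the transition state, and partner B has taken up 0.04 e of charge at the transition state.

Last, how far has each bond come? The calculation finds C6-C1 with a bond order of 0.24 at the transition state and S5-C9 with a bond order of 0.20. Among the bonds already present, the path shows C6-N7 with a bond order of 2.16 and C1-C9 with a bond order of 2.62. C6-C1 has made 20% of its change in bond order, and S5-C9 has made 17% of its change in bond order. The two forming bonds have made 18% of their change in bond order on average. The blind forecast that the transition state would be early holds: the transition state is early.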